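`C1COC([C:9]#[CH:2])O1.C[S:3][OH:8]`

What does swapping the group on C9 from 3-pyridyl to 1,3-dioxolan-2-yl do to the barrier and to the transition state of this addition?

The reaction as drawn for the 1,3-dioxolan-2-yl member: `C1COC([C:9]#[CH:2])O1.C[S:3][OH:8]>>C[S@:3]([C:9](C1OCCO1)=[CH2:2])=[O:8]`. The same reaction for the 3-pyridyl member: `c1cncc([C:9]#[CH:2])c1.C[S:3][OH:8]>>C[S@:3]([C:9](c1cccnc1)=[CH2:2])=[O:8]`. Reading the drawing, the partner `C[S:3][OH:8]` brings S3, O8 and H8. Two bonds form and one breaks: C2-H8 and C9-S3 form, O8-H8 breaks. S3 keeps O8 and its methyl group, and C2 ends up as a methylene end carrying the former H8. C2-C9 is drawn as a triple bond in the reactant and as a double bond in the product, and S3-O8 goes from a single bond to a double bond.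

The change itself: the 1,3-dioxolan-2-yl group is a saturated five-membered ring with two oxygens, attached through the carbon between them. The 3-pyridyl group is a six-membered ring with one nitrogen, attached through a ring carbon with one carbon between it and that nitrogen. Either group stands directly on C9, an atom that gains a bond, and C2 is its neighbour.

Open questions, then. How high is the barrier with each group? How long is C9-S3 at the transition state, and how far has it come? Do the two bonds to H8, one of them on the neighbouring C2, look any different?

Barrier to begin with. Convention for these notes: unless something else is named, an energy here is an electronic energy at ωB97M-V/def2-TZVP on geometries from B3LYP-D3(BJ)/def2-SVP in the gas phase and a barrier is counted from the complex of the two partners. Across the pair, from the 3-pyridyl member to the 1,3-dioxolan-2-yl member the barrier in electronic energy above the complex of the two partners at ωB97M-V/def2-TZVP//B3LYP-D3(BJ)/def2-SVP in the gas phase goes down by 3.9 kcal/mol, from 19.1 kcal/mol to 15.2 kcal/mol.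

Now the transition states, one bond at a time. For all talk of bonds changing, bond orders are Wiberg bond orders in the IAO basis, at B3LYP-D3(BJ)/def2-SVP. On position along the path, the transition state is early in both members.

The group stands on C9. The bond to ask about next is C9-S3. C9-S3 at the transition state of the 1,3-dioxolan-2-yl member, 2.32 Å, is shorter than that bond at the transition state of the 3-pyridyl member, 2.39 Å. As for its progress, the share of its change in bond order that C9-S3 has made at the transition state of the 3-pyridyl member, 43%, and that at the transition state of the 1,3-dioxolan-2-yl member, 45%, are about the same.

The other two bonds both involve H8, moving from O8 to C2. Start with their lengths: O8-H8 at the transition state of the 3-pyridyl member, 1.15 Å, is longer than that bond at the transition state of the 1,3-dioxolan-2-yl member, 1.09 Å, and C2-H8 at the transition state of the 1,3-dioxolan-2-yl member, 1.57 Å, is longer than that bond at the transition state of the 3-pyridyl member, 1.46 Å. How far have these two come? The share of its change in bond order that O8-H8 has made at the transition state of the 1,3-dioxolan-2-yl member, 29%, is smaller than that at the transition state of the 3-pyridyl member, 38%, and the share of its change in bond order that C2-H8 has made at the transition state of the 1,3-dioxolan-2-yl member, 28%, is smaller than that at the transition state of the 3-pyridyl member, 37%.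

How do the bonds stand against each other within a member? At the transition state of the 3-pyridyl member, O8-H8 and C2-H8 are about equally far along. At the transition state of the 1,3-dioxolan-2-yl member, C9-S3 is further along than C2-H8, and at the transition state of the 1,3-dioxolan-2-yl member, O8-H8 is less advanced than C9-S3. For the two bonds to H8 in the dioxolane ring's case, at the transition state of the 1,3-dioxolan-2-yl member, O8-H8 and C2-H8 are about equally far along.

At the product end of the path, the reaction energy in electronic energy between the minima at the two ends of the path at ωB97M-V/def2-TZVP//B3LYP-D3(BJ)/def2-SVP in the gas phase for the 1,3-dioxolan-2-yl member, -28.4 kcal/mol, is lower than that for the 3-pyridyl member, -24.5 kcal/mol.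

Does the C9-S3 distance at the transition state go along with the barrier here?

In this pair the lower barrier in electronic energy above the complex of the two partners at ωB97M-V/def2-TZVP//B3LYP-D3(BJ)/def2-SVP in the gas phase goes with the shorter C9-S3 distance at the transition state.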